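Question: what happens along the path of the step `C[S@:9](=[O:1])[S:4][CH2:3]c1ccc(Cl)cc1>>C[S:9][OH:1].Clc1ccc([CH:3]=[S:4])cc1`, which bonds change and how high is its barrier?

Answer: S9 bears a methyl group and the oxygen O1, drawn with a double bond, and it is bonded to S4. S4 links S9 to C3, a methylene carbon. C3 carries the hydrogen H3, a second hydrogen and a benzene ring with a chlorine para to C3. On the right of the arrow stand `C[S:9][OH:1]`, in which O1 carries the former H3 and a single bond joins it to S9, and `[S:4]=[CH:3]c1ccc(Cl)cc1`, in which C3 is doubly bonded to S4. Read off the drawing, H3-O1 forms, and H3-C3 and S4-S9 break. C3-S4 rises to a double bond and S9-O1 drops to a single bond. H3, O1, S9, S4 and C3 are the reacting atoms, and at the transition state they form a ring of five atoms.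

The step drawn here, read from left to right, is a syn elimination of a thiosulfinate over five centres, giving a thiocarbonyl compound and a sulfenic acid.

What the drawing leaves open is where the transition state lies, how high it stands and in what order the bonds change. The level here is B3LYP-D3(BJ)/def2-SVP in the gas phase and the kind of energy electronic energy, save where another is named; a barrier is measured from the minimum at the reactant end of the path. The bond orders are of Wiberg's kind, in the IAO basis.

In the calculation the bonds to watch are H3-O1, H3-C3 and S4-S9, and at 3% of the stretch of the path in which the bonds change the electronic energy at B3LYP-D3(BJ)/def2-SVP in the gas phase is 3.5 kcal/mol above the minimum at the reactant end of the path, with H3-O1 at 1.92 Å (bond order 0.06), H3-C3 at 1.11 Å (0.86), S4-S9 at 2.32 Å (0.69).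

Where does the transition state lie? The transition state is reached at 48% of the stretch of the path in which the bonds change. How far have the three forming and breaking bonds come there? Early or late is judged here by the bond orders: on average the three forming and breaking bonds have come 50% of their way at the transition state (early under 40%, late over 60%), which makes it central; the place on the way, in per cent of the stretch, is a second measure. How high is the barrier? The calculation gives a 13.8 kcal/mol barrier at B3LYP-D3(BJ)/def2-SVP in the gas phase, in electronic energy, above the minimum at the reactant end of the path, beside a 24.4 kcal/mol barrier at ωB97M-V/def2-TZVP//B3LYP-D3(BJ)/def2-SVP in the gas phase, in electronic energy, above the minimum at the reactant end of the path.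

Do H3-C3 and H3-O1 change together or one after the other? Along the path H3-C3 and H3-O1 change together, and at the transition state, H3-C3 and H3-O1 are about equally far along. And where does S4-S9 stand on the stretch? S4-S9 has made half of its change by 49% of the stretch of the path in which the bonds change. The path runs in one stage.

Turning again to H3-O1, H3-C3 and S4-S9, at 97% of the stretch of the path in which the bonds change the electronic energy at B3LYP-D3(BJ)/def2-SVP in the gas phase is 4.2 kcal/mol above the minimum at the reactant end of the path, with H3-O1 at 0.99 Å (bond order 0.79), H3-C3 at 1.95 Å (0.07), S4-S9 at 2.83 Å (0.17). The step comes out with a reaction energy of 2.8 kcal/mol at B3LYP-D3(BJ)/def2-SVP in the gas phase, in electronic energy, between the minima at the two ends of the path. The def2-SVP basis is too small for the bonds of oxidised sulfur. With the geometries unchanged, a better level, ωB97M-V/def2-TZVP, gives this step a reaction energy of +13.7 kcal/mol.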